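`Br[c:9]1[cH:6][cH:8]o[cH:1]1.CO/[CH:7]=[CH:4]/C#N>>CO[C@H:7]1[C@@H:8]2O[C@@H:1]([C:9](Br)=[CH:6]2)[C@@H:4]1C#N`

`Br[c:9]1[cH:6][cH:8]o[cH:1]1.N#C/[CH:4]=[CH:7]/C(F)(F)F>>N#C[C@@H:4]1[C@@H:1]2O[C@@H:8]([CH:6]=[C:9]2Br)[C@H:7]1C(F)(F)F`

As drawn, from left to right, either reaction is a Diels-Alder reaction.

The diene is the same in the methoxy member and the trifluoromethyl member: a brominated furan, a five-membered ring of one oxygen and four carbons. C1 and C8 are the two carbons bonded to the oxygen; C9, next to C1, carries the bromine, and C6 lies between C9 and C8. The partner in each member is an open-chain alkene, with C7 and C4 as its doubly bonded carbons and a cyano group on C4. Two bonds form in each reaction, C8-C7 and C1-C4, and as drawn none breaks. In the same step, C6-C9 rises to a double bond, while C8-C6, C9-C1 and C7-C4 each drop to a single bond. The one group that differs stands on C7, an atom that takes one of the new bonds: the methoxy group, joined through its oxygen, in the methoxy member; the trifluoromethyl group, joined through its carbon, in the trifluoromethyl member. Each product holds a six-membered carbon ring, C1, C9, C6, C8, C7 and C4, with the former furan oxygen bridging C1 and C8. Bromine stays on C9, and the cyano group stays on C4.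

The kind of energy and the medium stay the same throughout: electronic energy, in the gas phase; the geometries come from B3LYP-D3(BJ)/def2-SVP for both levels; both members' barriers are counted from the separated molecules; which barrier is the lower is said only for gaps over 1.0 kcal/mol.

At B3LYP-D3(BJ)/def2-SVP the barrier is 23.8 kcal/mol for the methoxy member and 10.9 kcal/mol for the trifluoromethyl member; the trifluoromethyl member's is the lower by 12.9 kcal/mol.

At ωB97M-V/def2-TZVP the calculation gives 26.3 kcal/mol for the methoxy member and 14.2 kcal/mol for the trifluoromethyl member: the trifluoromethyl member has the lower barrier, by 12.1 kcal/mol.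

The barriers move by +2.5 kcal/mol for the methoxy member and by +3.3 kcal/mol for the trifluoromethyl member between B3LYP-D3(BJ)/def2-SVP and ωB97M-V/def2-TZVP; the gap between the two, counted as the trifluoromethyl member's barrier less the methoxy member's, changes from -12.9 kcal/mol to -12.1 kcal/mol, by 0.8 kcal/mol.

Over 3,504 counted pairs, made of 3,747 reactions of this class, the same change of level moves a barrier by 6.8 kcal/mol in the median and a pair's gap by 0.4 kcal/mol, sizes without sign; eight of ten gaps move by 0.8 kcal/mol or less; 2,050 of the pairs have a gap that is called at B3LYP-D3(BJ)/def2-SVP: at ωB97M-V/def2-TZVP the order is kept in 1,708 of these, turned round in 3 and too close to call in 339; this pair is one of those counted.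

Where a further pair of the class comes in, the gap at ωB97M-V/def2-TZVP is estimated as the gap at B3LYP-D3(BJ)/def2-SVP, plus or minus 0.8 kcal/mol in eight cases of ten; against a gap's 0.4 kcal/mol, a barrier's own median move is 6.8 kcal/mol: twice as much or more; these numbers leave aside how near either level comes to the truth.

For this pair the gap's move is 0.8 kcal/mol: within the 0.8 kcal/mol that covers eight cases of ten; the order of the two holds, with the trifluoromethyl member the lower at B3LYP-D3(BJ)/def2-SVP as at ωB97M-V/def2-TZVP.

How often such an estimate holds was counted on some computed cases of the class; for further cases it may hold less often.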